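For `[CH3:7][OH:8].c1ccc(/[CH:3]=[N:2]/c2ncco2)cc1>>[CH2:7]=[O:8].c1ccc([CH2:3][NH:2]c2ncco2)cc1`, the bonds to make are H7-C3 and H8-N2, and the bonds to break are H7-C7 and O8-H8. The step drawn here, read from left to right, is an uncatalysed transfer of two hydrogens from an alcohol to an imine. The alcohol is methanol, `[CH3:7][OH:8]`: carbon C7 carries three hydrogens, one of them H7, and is singly bonded to oxygen O8, which carries H8. The two hydrogens in play sit on neighbouring atoms, H7 on C7 and H8 on O8. The imine is `[CH:3](=[N:2]\c1ncco1)/c1ccccc1`, with a double bond between C3 and N2. Carbon C3 carries a phenyl ring and one hydrogen of its own, and nitrogen N2 carries an oxazole ring and no hydrogen. That ring has five atoms, namely one oxygen, one nitrogen and three carbons, and N2 is attached at the ring carbon that lies between the ring oxygen and the ring nitrogen. Each end of the imine double bond takes one hydrogen: H7 comes off carbon C7 and ends on carbon C3, and H8 comes off oxygen O8 and ends on nitrogen N2. No bond of the phenyl ring or of the oxazole ring changes, and the bonds that attach these rings to C3 and N2 stay in place. The products are formaldehyde, `[CH2:7]=[O:8]`, in which C7-O8 rises to a double bond and C7 keeps two hydrogens, and the amine `c1ccc([CH2:3][NH:2]c2ncco2)cc1`, in which C3-N2 drops to a single bond, C3 is a methylene between the phenyl ring and N2, and N2 bears the former H8. Both barriers count from the separated molecules, at B3LYP-D3(BJ)/def2-SVP in the gas phase, with geometries and harmonic frequencies of that level; in this class two molecules meet at the saddle point. Added here is the change in zero-point energy, the energy that a molecule's vibrations keep even at absolute zero. This reaction's barrier: 22.4 kcal/mol in electronic energy, 19.9 kcal/mol with zero-point energy; the correction is -2.5 kcal/mol. In the 76 reactions counted for this class the median correction is -1.3 kcal/mol, four in five from -2.0 kcal/mol to -0.7 kcal/mol. Taking 1.3 kcal/mol off the electronic barrier of each of these reactions gave the one with zero-point energy to within 0.7 kcal/mol in at least four cases in five: the margin to keep. Here: 21.1 kcal/mol with the median correction, 19.9 kcal/mol by the calculation: 1.2 kcal/mol apart, outside the margin. On the same geometries the more reliable ωB97M-V/def2-TZVP gives this step an electronic barrier of 30.7 kcal/mol.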